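Start with what is drawn: `CC(C)(C)[C:4]1=[CH:8][C@H:5](C)[C:3](=O)[O:9][CH2:6]1`. A tert-butyl group stands on C4 and a methyl group on C5, while C8, between them, carries one hydrogen. C3 is the carbonyl carbon, joined to C5 and to the ring oxygen O9, and C6, a methylene, links O9 to C4. The ring of the reactant has six atoms.

The step as drawn is `CC(C)(C)[C:4]1=[CH:8][C@H:5](C)[C:3](=O)[O:9][CH2:6]1>>CC(C)(C)[C:4](/[CH:8]=[CH:5]\C)=[CH2:6].O=[C:3]=[O:9]`. As drawn, from left to right, this step is a retro-hetero-Diels-Alder loss of carbon dioxide from a 3,6-dihydro-2-pyranone to a diene. C5-C3 breaks and C6-O9 breaks. C5-C8 rises to a double bond, C4-C6 rises to a double bond, C8-C4 drops to a single bond and O9-C3 rises to a double bond.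

What has to be known before anyone trusts an estimate? Two things: what the step costs, and where it ends. The forecaster reasoned that both breaking bonds were ordinary single bonds. It expected the forming double bonds to repay their loss only in part on the way up. The forecaster judged that trading two single bonds and one carbon-carbon pi bond for a further carbonyl pi bond and two carbon-carbon pi bonds would leave the balance on the uphill side. It thought that diene conjugation would help, and that this help would leave that balance standing.

Now the cost, and first the terms on which it is stated: what follows is electronic energy at ωB97M-V/def2-TZVP on geometries from B3LYP-D3(BJ)/def2-SVP in the gas phase wherever nothing else is named, with each barrier counted from the reactant at its lowest located minimum. How high, then, is the saddle point? The calculation arrives at a barrier in electronic energy above the reactant at its lowest located minimum at ωB97M-V/def2-TZVP//B3LYP-D3(BJ)/def2-SVP in the gas phase that comes to 52.3 kcal/mol. The blind forecast of 36.0 kcal/mol for the barrier in electronic energy above the reactant at its lowest located minimum at ωB97M-V/def2-TZVP//B3LYP-D3(BJ)/def2-SVP in the gas phase was 16.3 kcal/mol too low.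

A sceptic next asks how much of that figure belongs to the chosen level. With the geometries held fixed, the barrier in electronic energy above the reactant at its lowest located minimum in the gas phase, always with the saddle point and the minima on both sides as optimised at B3LYP-D3(BJ)/def2-SVP, comes to 45.8 kcal/mol at B3LYP-D3(BJ)/def2-SVP, 44.7 kcal/mol at B3LYP-D3(BJ)/6-31G(d), 49.0 kcal/mol at PBE0-D3(BJ)/def2-TZVP, 53.8 kcal/mol at ωB97X-D/def2-SVP and 52.3 kcal/mol at ωB97M-V/def2-TZVP. Take the gaps one at a time. To begin with, set against B3LYP-D3(BJ)/def2-SVP, B3LYP-D3(BJ)/6-31G(d)//B3LYP-D3(BJ)/def2-SVP lowers the barrier, counted from the reactant at its lowest located minimum, by 1.1 kcal/mol, both in electronic energy in the gas phase. Next, set against B3LYP-D3(BJ)/def2-SVP, PBE0-D3(BJ)/def2-TZVP//B3LYP-D3(BJ)/def2-SVP raises the barrier, counted from the reactant at its lowest located minimum, by 3.2 kcal/mol, both in electronic energy in the gas phase. And finally, set against B3LYP-D3(BJ)/def2-SVP, ωB97X-D/def2-SVP//B3LYP-D3(BJ)/def2-SVP raises the barrier, counted from the reactant at its lowest located minimum, by 8.0 kcal/mol, both in electronic energy in the gas phase.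

Where does the step lead? The two ends of the path have a reaction energy of 0.7 kcal/mol in electronic energy between the minima at the two ends of the path at ωB97M-V/def2-TZVP//B3LYP-D3(BJ)/def2-SVP in the gas phase. The geometry's own level yields a reaction energy of -0.5 kcal/mol in electronic energy between the minima at the two ends of the path at B3LYP-D3(BJ)/def2-SVP in the gas phase. The two sides apart have a reaction energy of 3.8 kcal/mol in electronic energy between the separate, relaxed molecules of the two sides at ωB97M-V/def2-TZVP//B3LYP-D3(BJ)/def2-SVP in the gas phase. For the energy of the whole step, the blind forecast of 6.0 kcal/mol for the reaction energy in electronic energy between the separate, relaxed molecules of the two sides at ωB97M-V/def2-TZVP//B3LYP-D3(BJ)/def2-SVP in the gas phase was 2.2 kcal/mol too high.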